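In the reaction `COC[C@H:9](C)[CH2:1][O:3][C:7](SC)=[S:2]>>COC[C:9](C)=[CH2:1].CS[C:7](=[O:3])[SH:2]`, the carbon C9 carries a hydrogen, H9, a methyl group and a methoxymethyl group, and it is a stereocentre as drawn; its neighbour C1 is a methylene carbon that bears the oxygen O3. As drawn, from left to right, this step is a Chugaev elimination. O3 links C1 to C7, the carbon of the dithiocarbonate group, which holds the doubly bonded sulfur S2 and a methylsulfanyl group. The left side is this one molecule, `COC[C@H:9](C)[CH2:1][O:3][C:7](=[S:2])SC`; the right side is two molecules. One is the alkene `[CH2:1]=[C:9](C)COC`, a methyl ether whose double bond joins C9 to the terminal methylene carbon C1. The other is `CS[C:7](=[O:3])[SH:2]`, in which C7 carries a doubly bonded O3, a thiol group made up of S2 and the former H9, and the methylsulfanyl group. On the product side the H9-S2 bond is new. The H9-C9 bond and the C1-O3 bond are gone: H9 passes from C9 to S2, and O3 leaves C1. C9-C1 rises to a double bond, O3-C7 rises to a double bond, and C7-S2 drops to a single bond. The alkene as drawn has no stereocentre at C9. The geometries come from B3LYP-D3(BJ)/def2-SVP and stay the same at both levels; the energies are electronic, in the gas phase; by reaction energy is meant the difference between the separate, relaxed molecules of the two sides. This step's reaction energy is 12.9 kcal/mol at M06-2X/def2-TZVP and 11.7 kcal/mol at ωB97M-V/def2-TZVP; the shift is -1.2 kcal/mol. Among the 148 steps counted for this class, the same change of level shifts the reaction energy by -0.8 kcal/mol in the median, by -1.5 kcal/mol to -0.3 kcal/mol in eight of ten; this step is among those counted and lies inside that span. For a further step of this class, the class's rule gives its reaction energy at ωB97M-V/def2-TZVP as the one at M06-2X/def2-TZVP less 0.8 kcal/mol, with a margin of 0.7 kcal/mol (how far the span above reaches from its median); that margin is on the change of level alone. For this step the rule yields 12.9 kcal/mol less 0.8 kcal/mol, that is 12.1 kcal/mol; at ωB97M-V/def2-TZVP the calculation gives 11.7 kcal/mol; the difference, 0.4 kcal/mol, is inside the margin.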